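How far along its path does the saddle point lie when this ring gives up its dinitrogen, and does this step go with its class?

The bonds that have to be made and broken can be read from the labels of the reaction as drawn: `CC(C)[C:2]1=[CH:3][C@H:9](C)[N:7]=[N:6][CH2:8]1>>CC(C)[C:2](/[CH:3]=[CH:9]/C)=[CH2:8].[N:6]#[N:7]`. The step drawn here, read from left to right, is a retro-Diels-Alder loss of dinitrogen from a 3,6-dihydropyridazine to a diene.

Take the reactant atom by atom. It is a six-membered ring, and walking round it gives C2, C3, C9, N7, N6, C8 and back to C2. C2 and C3 share the ring's carbon-carbon double bond. N6 and N7 share its nitrogen-nitrogen double bond. The two nitrogens are held to the carbon part of the ring by the single bonds C9-N7 and C8-N6, and those are the two bonds that break. With both of them gone the ring is open, and the two nitrogens leave as a molecule of their own, dinitrogen.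

The four ring carbons have to change their bonding too. C9-C3 is a single bond in the ring and rises to a double bond in the product. C2-C8 is also a single bond in the ring and rises to a double bond. C3-C2 is the ring's double bond, and it drops to a single bond. N6-N7 rises from a double to a triple bond. So the count is plain: two bonds break, no new bond forms between atoms that were apart, and the four other changes are changes of order between atoms already joined.

Now look at what the reacting atoms carry. C2 bears an isopropyl group and keeps it in the diene. C3 bears one hydrogen. C9 bears a methyl group and one hydrogen, and it is the one stereocentre of the reactant as drawn. C8 is a methylene carbon with two hydrogens. The two breaking bonds therefore differ at their carbon ends: the methyl group sits directly on C9, while the isopropyl group sits on C2, the neighbour of C8. In the diene the carbon chain runs C8, C2, C3, C9. C8 is its methylene end, C9 is the end that bears the methyl group, and the C3-C9 double bond is drawn trans.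

Energies are electronic, at B3LYP-D3(BJ)/def2-SVP in the gas phase, counted from the minimum at the reactant end of the path; how far a bond has come means the share made of its change in Wiberg bond order between the path's two ends. This step's barrier is 9.5 kcal/mol and its reaction energy -31.1 kcal/mol. The saddle point has C9-N7 at 1.86 Å (bond order 0.56) and C8-N6 at 1.81 Å (bond order 0.61). At the saddle point the two breaking bonds have come 38% of their way on the mean; its class, 274 steps computed alike, has a median of 38%, with eight of ten from 35% to 41%: this step lies inside that span. Halved at the median of their reaction energies, -31.5 kcal/mol, these steps show a median of 38% at the saddle points of the more downhill half and of 39% in the other half: within a point of each other: in this class the two halves do not part; this step is of the less downhill half. Its class beside two others computed alike, in the order of their median reaction energies; each gives that median and the median of how far the bonds have come at the saddle points: this step's class, 274 steps: -31.5 kcal/mol, 38%; a [2+2] cycloaddition of two ketenes to a 4-alkylidene beta-lactone (the diketene type), 251 steps: -30.8 kcal/mol, 33%; a loss of carbon dioxide from a 1,3,4-oxathiazol-2-one to a nitrile sulfide, 44 steps: +8.6 kcal/mol, 62%. On a next step of this step's class allow for 3 points to either side of the class's median: eight of ten or more of its steps lie within that.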